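`O=C1C=CC(=O)N1C[CH:6]=[CH2:7].C[C:5](=[O:9])[O:10][OH:3]`

Three bonds have to form in this step, C7-O3, C6-O3 and H3-O9, and two have to break, O3-H3 and O3-O10. The reaction as drawn is `O=C1C=CC(=O)N1C[CH:6]=[CH2:7].C[C:5](=[O:9])[O:10][OH:3]>>O=C1C=CC(=O)N1C[C@@H:6]1[CH2:7][O:3]1.C[C:5]([OH:9])=[O:10]`. As drawn, from left to right, this step is an epoxidation of an alkene by a peracid (the Prilezhaev reaction). One partner is `O=C1C=CC(=O)N1C[CH:6]=[CH2:7]`: C6 and C7 are the two carbons of its terminal double bond, C7 being the methylene end, and C6 is tied through one methylene group to the nitrogen of the ring that carries two carbonyl groups. The other partner is `C[C:5](=[O:9])[O:10][OH:3]`: O3 bears H3 and is joined to O10, O10 is joined to C5, and C5 carries a methyl group and O9 as its carbonyl oxygen. In the drawn product `O=C1C=CC(=O)N1C[C@@H:6]1[CH2:7][O:3]1`, O3 closes a ring with C6 and C7, and in `C[C:5]([OH:9])=[O:10]`, the former H3 sits on O9. As drawn, C7-C6 drops to a single bond, C5-O9 drops to a single bond and O10-C5 rises to a double bond. O3 therefore gives up two bonds and takes on two new ones, while H3 moves to O9. What is open is how these changes are spaced along the path, and the drawn structures leave that unsettled.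

Two conventions come first. Here the level is B3LYP-D3(BJ)/def2-SVP in the gas phase, energies are told in electronic energy and a barrier is measured from the complex of the two partners, save where something else is named. The charges are IAO charges and the bond orders are of Wiberg's kind, in the IAO basis.

The atoms to look at are O3, C6, C7, O10, H3 and O9. In the calculation, 2% of the way along the stretch of the path in which the bonds change, the electronic energy at B3LYP-D3(BJ)/def2-SVP in the gas phase lies 12.0 kcal/mol above the complex of the two partners; C7-O3 measures 2.44 Å (bond order 0.05), C6-O3 measures 2.48 Å (0.04), H3-O9 measures 1.71 Å (0.11), O3-H3 measures 0.99 Å (0.74), O3-O10 measures 1.46 Å (0.92).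

Where does the transition state lie? The transition state is reached at 46% of the stretch of the path in which the bonds change. The calculation finds a barrier that comes to 23.4 kcal/mol above the complex of the two partners, in electronic energy at B3LYP-D3(BJ)/def2-SVP in the gas phase. Beside it stands a barrier that comes to 32.0 kcal/mol above the complex of the two partners, in electronic energy at ωB97M-V/def2-TZVP//B3LYP-D3(BJ)/def2-SVP in the gas phase. How far have the forming and breaking bonds come there as a group? Early or late is judged here by the bond orders: on average the several forming and breaking bonds have come 30% of their way at the transition state (early under 40%, late over 60%), which makes it early; the place on the way, in per cent of the stretch, is a second measure. And how do C7-O3 and C6-O3 stand against each other there? At the transition state, C7-O3 and C6-O3 are about equally far along. What of O3-O10 against O3-H3 there? At the transition state, O3-O10 is further along than O3-H3.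

The bond to look at next is O3-O10, with C7-O3 and C6-O3 beside it. 50% of the way along the stretch of the path in which the bonds change, the electronic energy at B3LYP-D3(BJ)/def2-SVP in the gas phase lies 23.2 kcal/mol above the complex of the two partners; C7-O3 measures 1.97 Å (bond order 0.40), C6-O3 measures 2.05 Å (0.35), H3-O9 measures 1.55 Å (0.19), O3-H3 measures 1.03 Å (0.67), O3-O10 measures 1.90 Å (0.45). From the point at 50% of that stretch the energy has 77.8 kcal/mol yet to fall to the minimum at the product end of the path. For the step as a whole, the computed profile has a reaction energy that comes to -54.6 kcal/mol between the minima at the two ends of the path, in electronic energy at B3LYP-D3(BJ)/def2-SVP in the gas phase.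

Do the bonds change together or one after the other? Along the path O3-H3 lags behind O3-O10. How do the two bonds at H3 run against each other? Along the path H3-O9 and O3-H3 change together. And what of C7-O3 against H3-O9? Along the path H3-O9 lags behind C7-O3. Along the path the bonds change in one stage.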